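The cyanomethyl member: `[CH:9]#[N+:6][S-:3].N#CC[N:2]=[CH2:8]>>N#CC[N:2]1[CH:9]=[N:6][S:3][CH2:8]1`. The trifluoromethyl member: `[CH:9]#[N+:6][S-:3].FC(F)(F)[N:2]=[CH2:8]>>FC(F)(F)[N:2]1[CH:9]=[N:6][S:3][CH2:8]1`.

The two reactions shown share their class: either one, taken from left to right as drawn, is a 1,3-dipolar cycloaddition of a nitrile sulfide to an imine.

One group separates the two reactions: the cyanomethyl member carries a cyanomethyl group where the trifluoromethyl member carries a trifluoromethyl group. In both members the left-hand side holds two molecules, the nitrile sulfide with its chain of C9, N6 and S3, and an imine with N2 doubly bonded to C8. The right-hand side holds one molecule, a five-membered ring of N2, C9, N6, S3 and C8. This ring has two bonds absent from the left-hand side, C9-N2 and S3-C8. The triple bond C9-N6 of the left-hand side stands as a double bond in the ring, and N2-C8 drops to a single bond. The changed group sits on N2 on both sides, directly on an atom whose bonds change: on the imine nitrogen at the left, on a ring nitrogen at the right.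

Neither the kind of energy nor the level changes: each number is an electronic reaction energy at B3LYP-D3(BJ)/def2-SVP; both reaction energies are defined alike: the difference between the separate, relaxed molecules of the two sides, with the left-hand side subtracted; reaction energies are ranked with their signs, the more negative being the lower, and not ranked at 1.0 kcal/mol or less apart; structures are not part of the comparison: reactants and products are the gas-phase ones in both media.

For the reaction energy in the gas phase the calculation returns -46.4 kcal/mol for the cyanomethyl member and -45.9 kcal/mol for the trifluoromethyl member; neither is named as the lower, since 0.5 kcal/mol is too close to call.

The cyanomethyl member's reaction energy in a conductor-like polarizable continuum model of toluene amounts to -45.5 kcal/mol, the trifluoromethyl member's to -44.0 kcal/mol: a difference of 1.5 kcal/mol, and the cyanomethyl member lies lower.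

The difference, the trifluoromethyl member's reaction energy less the cyanomethyl member's, is what a formal exchange would cost or give: the trifluoromethyl member's reaction forwards together with the cyanomethyl member's backwards.

The shifts from the gas phase to the conductor-like model of toluene are +0.9 kcal/mol (the cyanomethyl member) and +1.9 kcal/mol (the trifluoromethyl member); the difference reads +0.5 kcal/mol in the gas phase and +1.5 kcal/mol in the conductor-like model of toluene and so changes by 1.0 kcal/mol.

The count for this class covers 67 pairs built from 56 reactions: one reaction energy shifts by 1.3 kcal/mol and a pair's difference by 0.9 kcal/mol (median sizes); in eight pairs out of ten the difference changes by 1.2 kcal/mol at most; 51 pairs can be ranked in the gas phase, and in the conductor-like model of toluene the ranking is unchanged in 50, reversed in none and lost, as too close, in 1; this pair is one of the pairs counted for the class.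

On a further pair from this class, the difference in the conductor-like model of toluene can be put equal to the one in the gas phase, a rule that is off by 1.2 kcal/mol or less eight times out of ten; of the 51 ranked pairs the ranking survives in 50; a difference changes by 0.9 kcal/mol in the median, a reaction energy on its own shifts by 1.3 kcal/mol: more, though not twice as much; whether the continuum model is right in itself, these counts do not say.

Carried over unchanged, this pair's difference would be off by 1.0 kcal/mol, within the 1.2 kcal/mol allowed; the call is too close in the gas phase; in the conductor-like model of toluene the lower reaction energy belongs to the cyanomethyl member.

How often such an estimate holds was counted on some computed cases of the class; for further cases it may hold less often.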